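Which bonds have to be made and broken in `C[S@+:1]([CH2-:5])[CH2:6][CH2:8]c1cccc(F)c1>>C[S:1][CH3:5].Fc1cccc([CH:8]=[CH2:6])c1`? The step drawn here, read from left to right, is an alpha',beta elimination of a free sulfonium ylide over five centres, the ylide carbon taking the beta hydrogen, giving an alkene and a sulfide. Read the drawing with me: H8-C5 forms, H8-C8 breaks and C6-S1 breaks. And C8-C6? It rises to a double bond. What is the reactant, `[CH2-:5][S@@+:1](C)[CH2:6][CH2:8]c1cccc(F)c1`? You are looking at a sulfonium ylide. S1 carries the formal plus charge and three different carbon groups: a methyl group, C5 and C6. It is drawn as a stereocentre. C5 is a methylene carbon with the formal minus charge, and S1 is its only heavy neighbour. What sits on the other two reacting carbons? C6 is a methylene carbon between S1 and C8. C8 is a benzylic methylene carbon: it holds H8, a second hydrogen and an aromatic ring with a fluorine meta to the chain. What do you get on the right? In `C[S:1][CH3:5]`, dimethyl sulfide, C5 is now a methyl group, and the molecule is neutral. The other product, `[CH2:6]=[CH:8]c1cccc(F)c1`, is a neutral styrene whose vinyl group is made of C8 and C6. Every barrier here is an electronic energy at B3LYP-D3(BJ)/def2-SVP; barriers are heights above the reactant at its lowest located minimum; every structure stays as optimised in the gas phase; a solvent model changes the energy alone. This step's barrier is 9.3 kcal/mol in the gas phase and 9.9 kcal/mol in a conductor-like polarizable continuum model of acetonitrile, a shift of +0.6 kcal/mol with the change of medium. Taking the 62 counted steps of the class together, the shift of the barrier has +1.2 kcal/mol as its median and +0.3 kcal/mol to +2.2 kcal/mol as the span of eight in ten; this step belongs to those counted and lies within that span. As for a further step of this class, the barrier in the conductor-like model of acetonitrile is estimated as the one in the gas phase plus 1.2 kcal/mol, the margin being 1.0 kcal/mol (so far does the span reach from its median); the margin tells how well the one medium's barrier can stand in for the other's, nothing on the continuum model's accuracy; more than half of the median shift is margin here (1.0 kcal/mol of 1.2 kcal/mol): the direction carries to a further step, the size much less so. For the step at hand, 9.3 kcal/mol plus 1.2 kcal/mol gives 10.5 kcal/mol; the calculation in the conductor-like model of acetonitrile gives 9.9 kcal/mol, a distance of 0.6 kcal/mol, inside the margin; the barrier in the gas phase, left as it is, lies just as far from the value computed in the conductor-like model of acetonitrile, 0.6 kcal/mol. This step's gas-phase barrier is better taken from ωB97M-V/def2-TZVP, which on the same geometries gives 16.9 kcal/mol.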